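`COc1ccc([C:6]#[N+:3][CH2-:4])cc1.FC(F)C[C:5]#[CH:2]>>COc1ccc([C:6]2=[N:3][CH2:4][C:5](CC(F)F)=[CH:2]2)cc1`

`[CH:6]#[N+:3][CH2-:4].FC(F)C[C:5]#[CH:2]>>FC(F)C[C:5]1=[CH:2][CH:6]=[N:3][CH2:4]1`

Each of the two reactions drawn here, read from left to right, is a 1,3-dipolar cycloaddition of a nitrile ylide to an alkyne.

Both reactions use the same terminal alkyne: its end carbon C2 carries one hydrogen atom, and its inner carbon C5 carries a methylene group that leads on to a carbon with two fluorine atoms. Both ylides also share one skeleton: C6 is triply bonded to N3, which bears a formal positive charge, and N3 is singly bonded to the methylene carbon C4, which bears a formal negative charge. In each member, two new bonds form, C6-C2 and C4-C5, and no bond breaks outright as drawn. C2-C5, a triple bond in the alkyne, drops to a double bond in the product, and the triple bond of the ylide becomes a carbon-nitrogen double bond. The one group that is changed sits on C6, an atom that is itself an end of a new bond: the 4-methoxyphenyl member has there a phenyl ring with a methoxy group para to C6, and the hydrogen member has a hydrogen atom. Each product contains a five-membered ring of C6, N3, C4, C5 and C2, with double bonds between C6 and N3 and between C5 and C2. C4 remains a ring methylene group, C2 keeps its hydrogen atom, and the fluorinated side chain stays on C5.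

Each structure is the one optimised in the gas phase, with the solvent model added by a single-point calculation; the barriers are given in electronic energy, all of them at B3LYP-D3(BJ)/def2-SVP; two barriers that lie 1.0 kcal/mol or less apart count as too close to call; either member's barrier starts from the separated molecules. The 4-methoxyphenyl member's barrier stands at 5.1 kcal/mol and the hydrogen member's at 6.6 kcal/mol in the gas phase; between the two lies a gap of 1.5 kcal/mol, the 4-methoxyphenyl member being the lower. In a conductor-like polarizable continuum model of acetonitrile, the 4-methoxyphenyl member has a barrier of 6.6 kcal/mol and the hydrogen member one of 8.6 kcal/mol; between the two lies a gap of 2.0 kcal/mol, the 4-methoxyphenyl member being the lower. Set against the gas phase, the conductor-like model of acetonitrile moves the 4-methoxyphenyl member's barrier by +1.5 kcal/mol and the hydrogen member's by +2.0 kcal/mol; the gap between the two, counted as the hydrogen member's barrier less the 4-methoxyphenyl member's, changes from +1.5 kcal/mol to +2.0 kcal/mol, by 0.5 kcal/mol. For the 164 pairs counted in this class, which 191 reactions make up, the same change of medium moves a barrier by 1.8 kcal/mol in the median and a pair's gap by 0.5 kcal/mol, sizes without sign; eight of ten gaps move by 0.9 kcal/mol or less; where the gap is called in the gas phase, in 113 pairs, the order holds in the conductor-like model of acetonitrile in 104, turns in none and is too close to call in 9; this pair is among those counted. For a further pair of this class, the estimate of the gap in the conductor-like model of acetonitrile is the gap in the gas phase, to within 0.9 kcal/mol in eight cases of ten; the barriers themselves move at least twice as far: 1.8 kcal/mol in the median against 0.5 kcal/mol; how true the continuum model is lies outside these numbers. This pair's own move of the gap, 0.5 kcal/mol, lies within the 0.9 kcal/mol that covers eight cases of ten; the 4-methoxyphenyl member has the lower barrier in the gas phase and in the conductor-like model of acetonitrile alike: the order holds.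

How often such an estimate holds was counted on some computed cases of the class; for further cases it may hold less often.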